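Student: If I see only the drawn structures of this fragmentation, how high a barrier and what kind of transition state can I read from them, and what does the calculation say?

Tutor: Let me start where a forecaster started who had nothing but the drawings. The forecaster thought of a methyl group that would leave one nitrogen while picking a hydrogen off the other nitrogen. The reaction is `[NH2:5][O:1][NH:8][CH3:4]>>[CH4:4].[H]/[N:8]=[O+:1]\[NH-:5]`. The reactant `[CH3:4][NH:8][O:1][NH2:5]` is a chain in which O1 sits between N5 and N8, N8 carries the methyl carbon C4, and N5 carries H5. As drawn, C4-N8 breaks, N5-H5 breaks, and C4-H5 forms, giving methane and a three-atom fragment drawn with a positive oxygen and a negative nitrogen. The reacting atoms H5, N5, O1, N8 and C4 close a ring of five atoms at the transition state.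

The forecaster reasoned that a saturated carbon would take up a hydrogen only once its link to nitrogen was largely given up. It therefore expected the carbon-nitrogen distance at the saddle point to be greatly stretched. The bond from nitrogen to hydrogen should, in the forecaster's view, also be clearly lengthened, with the hydrogen expected to be partly attached to carbon already. The forecaster judged the leaving fragment to be a poor one, since it would pay for separated charges with nothing to steady them. From this the forecaster concluded that the saddle point should look like the products, and it expected a high barrier for a small-ring hydrogen transfer of this kind.

Now to the computed path, beginning with geometry. In the starting minimum the optimised structure has C4-N8 at 1.45 Å at the reactant end of the path and N5-H5 at 1.02 Å. At the saddle point the methyl carbon stands away from its nitrogen, with C4-N8 at 2.38 Å at the transition state. On that distance, the forecast of 2.15 Å for C4-N8 is 0.23 Å shorter than the calculated value. The travelling hydrogen sits between its two partners, with N5-H5 at 1.25 Å and C4-H5 at 1.45 Å. The forecast of 1.35 Å for N5-H5 is 0.10 Å longer than the calculated value and counts as a hit.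

The vibration that carries the molecule over the top is a single imaginary frequency of 1355i cm-1. Within that motion, C4-H5 makes up 55% of the stretching of the three forming and breaking bonds in the imaginary mode, and N5-H5 makes up 44% of the stretching of the three forming and breaking bonds in the imaginary mode.

Lengths say where the atoms are; bond orders say how much bonding remains. A word on terms: by bond order is meant the Wiberg bond order in the IAO basis, by charge the IAO charge, at B3LYP-D3(BJ)/def2-SVP. For the carbon-nitrogen link, C4-N8 has covered 61% of the way to its product bond order at the transition state. For the two bonds to hydrogen, N5-H5 has covered 43% of the way to its product bond order, and C4-H5 has covered 42% of the way to its product bond order. Over all of them, the three forming and breaking bonds have made 48% of their change in bond order on average. As to where the saddle point lies along the way, the blind forecast that the transition state would be late does not hold: the saddle point is central.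

The charge on the methyl carbon can be followed as well: the analysis assigns a charge of -0.28 e on C4 at the reactant end of the path and a charge of -0.54 e on C4 at the transition state.

That leaves the energies. For these, what follows is electronic energy at ωB97M-V/def2-TZVP on geometries from B3LYP-D3(BJ)/def2-SVP in the gas phase wherever nothing else is named, with each barrier counted from the minimum at the reactant end of the path. Between the two end points the calculation finds a reaction energy of 48.4 kcal/mol in electronic energy between the minima at the two ends of the path at ωB97M-V/def2-TZVP//B3LYP-D3(BJ)/def2-SVP in the gas phase. The climb to the saddle point comes out as an 83.2 kcal/mol barrier in electronic energy above the minimum at the reactant end of the path at ωB97M-V/def2-TZVP//B3LYP-D3(BJ)/def2-SVP in the gas phase. Regarding its height, the blind forecast of 52.0 kcal/mol for the barrier in electronic energy above the minimum at the reactant end of the path at ωB97M-V/def2-TZVP//B3LYP-D3(BJ)/def2-SVP in the gas phase lies 31.2 kcal/mol under the calculated value.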